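Here is the whole molecule: `[O:4]=[C:1]([N:7]1[CH2:3]C(=O)N(C[CH2:2]1)Cc1cccc(c1)[C@H](Nc1[nH]c2c(nc(C)cc2)n1)CC#N)[O:6][CH3:5]`. Start at one end, the methyl on the pyridine ring, which shares an edge with an imidazole ring. The imidazole carbon between its two nitrogens carries an amino link to a stereocentre, and that centre holds a cyanomethyl arm and a benzene ring. From the meta position of the benzene, a methylene leads into the nitrogen of a six-membered lactam ring. Walk on through the lactam carbonyl to C3 and reach N7, which bears a methyl carbamate. The moving part is C1-N7. What happens here is a rotation about the carbon-nitrogen bond of a carbamate. C1 is double-bonded to O4 and single-bonded to O6, and O6 carries the methyl C5, while N7 also holds the ring methylenes C2 and C3. Geometries and energies were taken from the neural network potential OrbMol v2.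

The blind forecaster had a note on the starting form, the drawing and the kind of step, and no number, and traced the barrier mainly to breaking the donation of the N7 lone pair into the carbonyl. That donation looked weaker than in an amide because O6 competed for the same carbonyl carbon, which put the barrier somewhat under that of a tertiary amide. C3 sat beside the lactam carbonyl, which pulled electron density from N7 through the sigma framework and made it a slightly poorer donor, trimming the barrier a little. C2 was an ordinary methylene and neither ring carbon carried a substituent, so the forecaster saw little strain in the starting form to relieve at the saddle point. The two rotamers looked almost equal in energy, leaving start and end about level. At the transition state the forecaster pictured N7 going pyramidal with its lone pair in the carbonyl plane, pointed away from repulsion with one of the oxygens. The axis was expected to stretch toward a single bond between nitrogen and an acyl carbon.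

Values are gas-phase electronic energy, counted from the starting minimum. The turn passes through a saddle point 14.5 kcal/mol above the start. The path began from one starting conformer. The end lies at 0.3 kcal/mol against the start, which counts as level. For the barrier the guess, 14.5 kcal/mol, equals what was computed.

Now follow the atoms. Before the turn C2 stands on the side of O4, and after the turn C3 does. The torsion angle O4-C1-N7-C2 reads 59° at the saddle, against about 0° before the turn and about 170° after the turn. Before the turn the torsion angle O4-C1-N7-C3 is about 180°, at the transition state -65°, after the turn about 10°. At the saddle point both groups on N7 lean toward O4, one on each face of the carbonyl plane. Before the turn the sum of the three bond angles at N7 is 360°, at the transition state about 335°, after the turn 357°. C1-N7 comes to 1.42 Å at the saddle point, against 1.36 Å before the turn and 1.36 Å after the turn. The guess for the axis at the transition state, 1.44 Å, ended up 0.02 Å too long.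

Then the rest of the carbamate. C1-O4 keeps the value 1.21 Å from start to end. Before the turn C1-O6 is 1.35 Å, at the saddle point 1.33 Å, after the turn 1.35 Å. The departure from flat about O6-C1 is about 0° at all three points.

Two lines remain for these notes. OrbMol v2 mimics ωB97M-V/def2-TZVPD. Here is the other one. Just one of the two paths over the top was computed.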